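Start with what the drawing offers. The first molecule, `Clc1ccc(/[CH:7]=[S+:9]/[O-:2])cc1`, has a chlorophenyl ring and one hydrogen on C7, and C7 is double-bonded to S9, which carries O2; the formal charges put a plus on S9 and a minus on O2. The second molecule, `C[C:1]#[C:3]CC#N`, is an alkyne with a methyl group on C1 and a cyanomethyl group on C3, and the cyano group sits one methylene away from C3. The two carbons of the triple bond bear different groups, and C7 and O2 are different atoms, so two pairings exist. In each, C7 and O2 gain one bond apiece to an alkyne carbon, and a ring of five atoms closes that contains C1, C3, C7, S9 and O2.

On path 2, `Clc1ccc(/[CH:7]=[S+:9]/[O-:2])cc1.C[C:1]#[C:3]CC#N>>C[C:1]1=[C:3](CC#N)[C@@H:7](c2ccc(Cl)cc2)[S:9][O:2]1`, C7-C3 and O2-C1 form. On path 1, `Clc1ccc(/[CH:7]=[S+:9]/[O-:2])cc1.C[C:1]#[C:3]CC#N>>C[C:1]1=[C:3](CC#N)[O:2][S:9][C@H:7]1c1ccc(Cl)cc1`, C7-C1 and O2-C3 form. C7-S9 drops to a single bond on either path, and C1 and C3 remain joined by a double bond as drawn. The aryl-bearing C7 thus becomes the neighbour of the cyanomethyl-bearing C3 on path 2 and of the methyl-bearing C1 on path 1. The fork is one of regiochemistry. Which alkyne carbon ends up bonded to C7, and how high is the barrier for each pairing?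

The forecaster reasoned that C7 would lead the bond formation, and that its partner should be the alkyne carbon with the larger coefficient in the empty π orbital. It reasoned that the cyanomethyl group on C3 would withdraw electron density inductively and would concentrate that orbital on C1. The forecaster argued that the ring on C7 would meet the methyl-bearing C1 more readily than the cyanomethyl-bearing C3. The forecaster expected that path 1 would have the lower barrier.

Here barriers are counted from the separated molecules; unless something else is named they are given in electronic energy, in the gas phase, at ωB97M-V/def2-TZVP//B3LYP-D3(BJ)/def2-SVP. On the two pairings, the blind forecast that path 1 would have the lower barrier does not hold: the barrier in electronic energy above the separated molecules at ωB97M-V/def2-TZVP//B3LYP-D3(BJ)/def2-SVP in the gas phase on path 2, 16.9 kcal/mol, and that on path 1, 17.8 kcal/mol, are about the same. Put as one gap, the barrier in electronic energy above the separated molecules at ωB97M-V/def2-TZVP//B3LYP-D3(BJ)/def2-SVP in the gas phase of path 1 and that of path 2 lie 0.9 kcal/mol apart, which counts as about the same. For the choice between the pairings, path 2 and path 1 lie too close to name a winner.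

The structures of the two transition states come next. At each of them the reacting atoms form a ring of five atoms, C7, S9, O2, C1 and C3, with the alkyne carbons exchanged between the two paths. For this comparison, bond orders are Wiberg bond orders in the IAO basis and charges are IAO charges, at B3LYP-D3(BJ)/def2-SVP. The transition state is early in both paths. The two paths are about the same in the mean share of their change in bond order that the two forming bonds have made, the charge on C7, the charge on O2 and the synchronicity, all at the transition state.

The alkyne carbons themselves remain to be looked at. On the carbon that meets C7, the calculation has -0.11 e on C3 at the transition state of path 2, beside -0.06 e on C1 at the transition state of path 1. On the carbon that meets O2, the computed structures carry 0.07 e on C1 at the transition state of path 2, beside 0.03 e on C3 at the transition state of path 1. For the two new bonds of path 1, C7-C1 and O2-C3 are about equally far along at the transition state of path 1.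

Past the saddle points stand the two rings, with the methyl group on the carbon bonded to O2 in one and the cyanomethyl group on the carbon bonded to O2 in the other. For these two ring closures, the reaction energy in electronic energy between the separate, relaxed molecules of the two sides at ωB97M-V/def2-TZVP//B3LYP-D3(BJ)/def2-SVP in the gas phase on path 1, -52.6 kcal/mol, is higher than that on path 2, -55.5 kcal/mol.

One further pair of barriers remains, taken on the very same geometries. The barrier in electronic energy above the separated molecules at B3LYP-D3(BJ)/def2-SVP in the gas phase on path 2, 7.1 kcal/mol, and that on path 1, 8.0 kcal/mol, are about the same.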